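Bonds to make and break in `COC(C)(C)C[CH2:2][CH2:5][NH2:6]>>[NH2+:6]=[CH-:5].COC(C)(C)C[CH3:2]`: C2-H5, C5-H5 and C5-C2, plus C5-N6, which changes order. The class of this step gathers steps that start from one molecule, drawn from two public data sets and recomputed at one level, in each of which, as here, a carbon-hydrogen bond forms, a carbon-carbon bond breaks, a carbon-hydrogen bond breaks and a carbon-nitrogen single bond becomes a double bond. Of a structure only the changing bonds, and which of them have an atom in common, decide on membership; 10 non-hydrogen atoms is the largest member's size.

The reactant is a primary amine on an open carbon chain, with an ether at the other end. Reading from the nitrogen: N6 carries two hydrogens and is bonded to C5. C5 carries H5 and one further hydrogen, and is bonded to C2. C2 is a methylene with two hydrogens, and its other neighbour is a second methylene. That second methylene is bonded to a quaternary carbon bearing two methyl groups and a methoxy group. No atom of the reactant carries a formal charge.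

The step splits this one molecule into two. C5-C2 breaks, which cuts the chain between the two reacting carbons. C5-H5 breaks and C2-H5 forms, with H5 ending up on C2. At the saddle point C2, C5 and H5 form a three-membered ring, and N6 lies outside it. In the ether product C2 is a new methyl end, bearing three hydrogens. C5-N6 rises to a double bond in the other product, a two-atom fragment: C5 bears one hydrogen and a formal negative charge, N6 two hydrogens and a formal positive charge.

Both barriers count from the minimum at the reactant end of the path, at B3LYP-D3(BJ)/def2-SVP, with geometries and harmonic frequencies of that level, as an ideal gas at 298.15 K and 1 atm; in this class one molecule passes through the saddle point. Three terms lead from the electronic barrier to the free energy of activation: zero-point energy, thermal enthalpy, and minus the temperature times the entropy, each as a change. -5.3 kcal/mol: that is the correction of this step, whose barrier is 73.6 kcal/mol in electronic energy and 68.3 kcal/mol in free energy. Taken alone the entropy term amounts to -0.6 kcal/mol; with one molecule, translation is kept and rotation nearly so, and what changes is vibration. Counted over 89 of the class's steps, the correction has a median of -5.5 kcal/mol; the middle four fifths reach from -6.4 kcal/mol to -4.3 kcal/mol; the step told here lies inside that range. With 5.5 kcal/mol taken off, the electronic barrier met the barrier in free energy within 1.2 kcal/mol in at least four of five counted steps; the same serves for a further step of the class. On this step the rule predicts 68.1 kcal/mol, the calculation finds 68.3 kcal/mol, 0.2 kcal/mol away, inside the margin.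

How often such an estimate holds was counted on some computed cases of the class; for further cases it may hold less often.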